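`FC(F)(F)[C:4]#[N+:2][O-:3].COC[C:7](C(=O)OC)=[CH2:8]>>COC[C@:7]1(C(=O)OC)[O:3][N:2]=[C:4](C(F)(F)F)[CH2:8]1`

`[CH:4]#[N+:2][O-:3].COC[C:7](C(=O)OC)=[CH2:8]>>COC[C@@:7]1(C(=O)OC)[O:3][N:2]=[CH:4][CH2:8]1`

The pair shown is made of two reactions of a single class: from left to right as drawn, a 1,3-dipolar cycloaddition of a nitrile oxide to an alkene each time.

One change separates the two drawings: the trifluoromethyl member has a trifluoromethyl group on C4, and the hydrogen member has a hydrogen atom there. Left-hand side, both members: two separate molecules. One is the nitrile oxide, a chain of C4, N2 and O3, with a triple bond C4-N2, a positive formal charge on N2 and a negative one on O3. The other is the alkene, the same molecule in both members, with a double bond C8-C7; C8 is a methylene end, and C7 carries a methyl ester group and a methoxymethyl group. Right-hand side, both members: one molecule with a five-membered ring, running C7, O3, N2, C4, C8 and back to C7. New on the right are C4-C8 and O3-C7, both single bonds. No atom pair bonded on the left ends up unbonded: C4-N2 is a double bond on the right, C8-C7 drops to a single bond, and the formal charges on N2 and O3 are gone. The changed group sits directly on an atom whose bonds change, C4, on both sides: on the left C4 is the end of the nitrile oxide chain, and on the right it is the ring atom between N2 and C8.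

Reactants and products keep the structures optimised at B3LYP-D3(BJ)/def2-SVP, at whichever level their energy is computed; reaction energies are ranked with their signs, the more negative being the lower, and not ranked at 1.0 kcal/mol or less apart; only the level changes; the reaction energies stay electronic and in the gas phase; one definition serves both members: right-hand side less left-hand side, taken between the separate, relaxed molecules of the two sides.

Taken at M06-2X/def2-TZVP, the reaction energy is -52.1 kcal/mol in the trifluoromethyl member's case and -44.7 kcal/mol in the hydrogen member's; the trifluoromethyl member's reaction energy is the lower of the two, by 7.4 kcal/mol.

The reaction energies at ωB97M-V/def2-TZVP are -56.0 kcal/mol (the trifluoromethyl member) and -48.6 kcal/mol (the hydrogen member): a difference of 7.4 kcal/mol, and the trifluoromethyl member lies lower.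

The difference, the hydrogen member's reaction energy less the trifluoromethyl member's, is itself a reaction energy: that of a formal exchange, the hydrogen member's reaction run forwards and the trifluoromethyl member's run backwards.

On going from M06-2X/def2-TZVP to ωB97M-V/def2-TZVP the reaction energy of the trifluoromethyl member shifts by -3.9 kcal/mol, the one of the hydrogen member by -3.9 kcal/mol; the difference is +7.4 kcal/mol both times: unchanged to the tenth.

For 865 pairs from 961 reactions of the class, signs aside, the median is 4.3 kcal/mol for a reaction energy's shift and 0.3 kcal/mol for a difference's change, and 0.7 kcal/mol bounds the change in eight pairs out of ten; 595 pairs can be ranked at M06-2X/def2-TZVP, and at ωB97M-V/def2-TZVP the ranking is unchanged in 561, reversed in none and lost, as too close, in 34; this pair is part of that count.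

For one more pair from the class, estimate the difference at ωB97M-V/def2-TZVP by the one at M06-2X/def2-TZVP; eight times out of ten the two lie within 0.7 kcal/mol; the lower member stays the lower in 561 of 595 pairs that can be ranked; single reaction energies are shifted at least twice as much, 4.3 kcal/mol against 0.3 kcal/mol in the median; agreement between the two settings is counted; the accuracy of either level is a separate matter.

In this pair the difference is the same to the tenth at both settings, within the rule's 0.7 kcal/mol; the ranking is the same both times: the trifluoromethyl member lies lower at M06-2X/def2-TZVP and at ωB97M-V/def2-TZVP.

How often such an estimate holds was counted on some computed cases of the class; for further cases it may hold less often.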